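A: The step as drawn is `COC(OC)[C:8]#[N+:7][C-:3](C)[CH:5]=[CH2:9]>>COC(OC)[C:8]1=[N:7][C:3](C)=[CH:5][CH2:9]1`. C8 bears a dimethoxymethyl group and is triple-bonded to N7, which carries a formal plus charge. Next to N7 stands C3, with a formal minus charge, a methyl group and a vinyl group. That vinyl group runs through C5 to C9, its methylene end.

B: Which bonds must change, going by the drawing?

A: C8-C9 forms. C5-C9 drops to a single bond, N7-C8 drops to a double bond, and C3-C5 rises to a double bond. The product is a five-membered ring.

B: What do we call the step?

A: The step drawn here, read from left to right, is a 1,5-electrocyclisation of a C-vinyl nitrile ylide.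

B: How high is the climb to the saddle point? And does one number describe it, once the kind of energy or the level of theory changes?

A: Take the convention: unless the sentence names something else, read every energy as electronic energy at ωB97M-V/def2-TZVP on geometries from B3LYP-D3(BJ)/def2-SVP in the gas phase and every barrier as measured from the reactant at its lowest located minimum. The calculation finds a barrier of 9.7 kcal/mol at ωB97M-V/def2-TZVP//B3LYP-D3(BJ)/def2-SVP in the gas phase, in electronic energy, above the reactant at its lowest located minimum.

B: Now put in the zero-point energy.

A: That term yields a barrier of 9.3 kcal/mol at ωB97M-V/def2-TZVP//B3LYP-D3(BJ)/def2-SVP in the gas phase, in electronic energy with zero-point energy, above the reactant at its lowest located minimum.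

B: And enthalpy?

A: Here the step has a barrier of 8.7 kcal/mol at ωB97M-V/def2-TZVP//B3LYP-D3(BJ)/def2-SVP in the gas phase, in enthalpy, above the reactant at its lowest located minimum.

B: What exactly is the free energy of activation?

A: It is the enthalpy of activation minus the temperature times the entropy of activation, the quantity that enters a rate expression. The computed value is a barrier of 10.5 kcal/mol at ωB97M-V/def2-TZVP//B3LYP-D3(BJ)/def2-SVP in the gas phase, in free energy (harmonic, 1 atm), above the reactant at its lowest located minimum.

B: What about the low modes?

A: Their treatment brings a barrier of 10.1 kcal/mol at ωB97M-V/def2-TZVP//B3LYP-D3(BJ)/def2-SVP in the gas phase, in free energy (low modes after Grimme, 1 atm), above the reactant at its lowest located minimum.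

B: And the standard state?

A: Its molar form yields a barrier of 10.5 kcal/mol at ωB97M-V/def2-TZVP//B3LYP-D3(BJ)/def2-SVP in the gas phase, in free energy (harmonic, 1 M), above the reactant at its lowest located minimum. With the low modes treated as well, the step shows a barrier of 10.1 kcal/mol at ωB97M-V/def2-TZVP//B3LYP-D3(BJ)/def2-SVP in the gas phase, in free energy (low modes after Grimme, 1 M), above the reactant at its lowest located minimum.

B: Now the same geometries at other levels of theory.

A: With the saddle point and the minima on both sides kept as optimised at B3LYP-D3(BJ)/def2-SVP, the barrier in electronic energy above the reactant at its lowest located minimum in the gas phase comes to 11.3 kcal/mol at B3LYP-D3(BJ)/def2-SVP, 11.4 kcal/mol at B3LYP/6-31G(d), 11.3 kcal/mol at M06-2X/6-31G(d) and 9.7 kcal/mol at ωB97M-V/def2-TZVP.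

B: How do two of those stand against the level of the geometries?

A: Set against B3LYP-D3(BJ)/def2-SVP, B3LYP/6-31G(d)//B3LYP-D3(BJ)/def2-SVP moves the barrier, counted from the reactant at its lowest located minimum, by 0.1 kcal/mol: the two values count as about the same; both barriers are in electronic energy in the gas phase. Set against B3LYP-D3(BJ)/def2-SVP, M06-2X/6-31G(d)//B3LYP-D3(BJ)/def2-SVP moves the barrier, counted from the reactant at its lowest located minimum, by 0.0 kcal/mol: the two values count as about the same; both barriers are in electronic energy in the gas phase.

B: Where does the step lead?

A: The ring closure has a reaction energy of -43.5 kcal/mol at B3LYP-D3(BJ)/def2-SVP in the gas phase, in electronic energy, between the minima at the two ends of the path. The step shows a reaction energy of -51.4 kcal/mol at ωB97M-V/def2-TZVP//B3LYP-D3(BJ)/def2-SVP in the gas phase, in electronic energy, between the minima at the two ends of the path.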